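`C[C:8]1(C)[O:4][CH:6]=[C:7]1C(=O)C(F)(F)F`

What does swapping the group on C7 of `C[C:8]1(C)[O:4][CH:6]=[C:7]1C(=O)C(F)(F)F` for the one in `CC(=O)OC[C:7]1=[CH:6][O:4][C:8]1(C)C` do to the barrier and to the transition state? Drawn out, the two steps are `C[C:8]1(C)[O:4][CH:6]=[C:7]1C(=O)C(F)(F)F>>C[C:8](C)=[C:7](C(=O)C(F)(F)F)[CH:6]=[O:4]` and `CC(=O)OC[C:7]1=[CH:6][O:4][C:8]1(C)C>>CC(=O)OC[C:7]([CH:6]=[O:4])=[C:8](C)C`. Both molecules hold a four-membered ring with two methyl groups on one carbon. In both, O4-C8 breaks, O4-C6 rises to a double bond, C7-C8 rises to a double bond and C6-C7 drops to a single bond. The one change is the group on C7: trifluoroacetyl in one member, acetoxymethyl in the other. Note for later: C7 is no end of the breaking bond, but it is bonded to C8, which is. So the change stands right next to an atom that loses a bond.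

Open points: how far apart are the two barriers, does the breaking bond look different at the saddle point, what sits on O4, and where does each step end?

Barriers, then. Barriers are counted from the reactant at its lowest located minimum; unless something else is named they are given in electronic energy, in the gas phase, at ωB97M-V/def2-TZVP//B3LYP-D3(BJ)/def2-SVP. In the calculation, from the trifluoroacetyl member to the acetoxymethyl member the barrier in electronic energy above the reactant at its lowest located minimum at ωB97M-V/def2-TZVP//B3LYP-D3(BJ)/def2-SVP in the gas phase goes up by 3.4 kcal/mol, from 22.4 kcal/mol to 25.8 kcal/mol. For the same pair at the level of the geometries, the barrier in electronic energy above the reactant at its lowest located minimum at B3LYP-D3(BJ)/def2-SVP in the gas phase for the trifluoroacetyl member, 18.9 kcal/mol, is lower than that for the acetoxymethyl member, 22.2 kcal/mol.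

Now the two saddle points, side by side. Bond orders are Wiberg bond orders in the IAO basis and charges are IAO charges, at B3LYP-D3(BJ)/def2-SVP. Where on the path do they sit? The transition state is late in both members. The bond to ask about is O4-C8, the one that breaks. C8 is its end next to the changed group. How long is the bond in each member, and what charge does C8 carry? The two members are about the same in the O4-C8 distance and the charge on C8, all at the transition state.

Where does each step end? Each member finishes at its open-chain product, and here the reaction energy in electronic energy between the reactant and the product, each at its lowest located minimum at ωB97M-V/def2-TZVP//B3LYP-D3(BJ)/def2-SVP in the gas phase for the acetoxymethyl member, -17.1 kcal/mol, is lower than that for the trifluoroacetyl member, -10.4 kcal/mol.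

That leaves O4, the other end of the breaking bond and the future carbonyl oxygen on C6. What charge does it carry in each member? The charge on O4 at the transition state of the acetoxymethyl member, -0.47 e, is more negative than that at the transition state of the trifluoroacetyl member, -0.43 e. Does the charge on O4 go along with the barrier here? In this pair the lower barrier in electronic energy above the reactant at its lowest located minimum at ωB97M-V/def2-TZVP//B3LYP-D3(BJ)/def2-SVP in the gas phase goes with the less negative charge on O4 at the transition state.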